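`C/[CH:8]=[CH:4]/[CH2:5][S@@:9](C)=[O:6]`

Two bonds have to change hands in this step: C8-O6 forms and C5-S9 breaks. In the reactant `C/[CH:8]=[CH:4]/[CH2:5][S@@:9](C)=[O:6]` the sulfur S9 carries a methyl group, the oxygen O6 and the methylene carbon C5. C5 is joined to C4, and C4 is doubly bonded to C8, which bears the other methyl group. In the product `C[C@@H:8]([CH:4]=[CH2:5])[O:6][S:9]C` the oxygen O6 sits between S9 and C8, and the chain has been turned round. C4-C5 rises to a double bond, C8-C4 drops to a single bond, and S9-O6 drops to a single bond. The whole change reads `C/[CH:8]=[CH:4]/[CH2:5][S@@:9](C)=[O:6]>>C[C@@H:8]([CH:4]=[CH2:5])[O:6][S:9]C`. Counting the reacting atoms C8, C4, C5, S9 and O6 gives five, and at the saddle point these atoms form a ring of five. C8 becomes a stereocentre in the product, while S9 ceases to be one.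

How high is the barrier of this shift, and how much does the number depend on the functional and basis set used to evaluate it? The saddle point and the minima on both sides were optimised at B3LYP-D3(BJ)/def2-SVP; every other level is a single point on those geometries. As a convention, barriers are counted from the reactant at its lowest located minimum; unless something else is named they are given in electronic energy, in the gas phase, at B3LYP-D3(BJ)/def2-SVP. At the geometry's own level the calculation gives a barrier of 11.5 kcal/mol in electronic energy above the reactant at its lowest located minimum at B3LYP-D3(BJ)/def2-SVP in the gas phase. The accompanying balance of the step is a reaction energy of -9.3 kcal/mol in electronic energy between the separate, relaxed molecules of the two sides at B3LYP-D3(BJ)/def2-SVP in the gas phase.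

What do the other functionals give? Keeping the basis set and changing the functional, the calculation gives a barrier of 17.6 kcal/mol in electronic energy above the reactant at its lowest located minimum at ωB97X-D/def2-SVP//B3LYP-D3(BJ)/def2-SVP in the gas phase. Against the starting value, going from B3LYP-D3(BJ)/def2-SVP to ωB97X-D/def2-SVP//B3LYP-D3(BJ)/def2-SVP, in electronic energy in the gas phase, raises the barrier, counted from the reactant at its lowest located minimum, by 6.1 kcal/mol. The same single points yield a reaction energy of -10.5 kcal/mol in electronic energy between the separate, relaxed molecules of the two sides at ωB97X-D/def2-SVP//B3LYP-D3(BJ)/def2-SVP in the gas phase. The related functional comes next, for which the calculation gives a barrier of 16.5 kcal/mol in electronic energy above the reactant at its lowest located minimum at ωB97M-V/def2-SVP//B3LYP-D3(BJ)/def2-SVP in the gas phase. Here going from B3LYP-D3(BJ)/def2-SVP to ωB97M-V/def2-SVP//B3LYP-D3(BJ)/def2-SVP, in electronic energy in the gas phase, raises the barrier, counted from the reactant at its lowest located minimum, by 5.1 kcal/mol. For the two sides it gives a reaction energy of -12.9 kcal/mol in electronic energy between the separate, relaxed molecules of the two sides at ωB97M-V/def2-SVP//B3LYP-D3(BJ)/def2-SVP in the gas phase. The remaining level changes both functional and basis set, and the calculation gives a barrier of 23.3 kcal/mol in electronic energy above the reactant at its lowest located minimum at M06-2X/def2-TZVP//B3LYP-D3(BJ)/def2-SVP in the gas phase. In this case going from B3LYP-D3(BJ)/def2-SVP to M06-2X/def2-TZVP//B3LYP-D3(BJ)/def2-SVP, in electronic energy in the gas phase, raises the barrier, counted from the reactant at its lowest located minimum, by 11.8 kcal/mol. For the balance between sulfoxide and product the calculation then gives a reaction energy of -1.5 kcal/mol in electronic energy between the separate, relaxed molecules of the two sides at M06-2X/def2-TZVP//B3LYP-D3(BJ)/def2-SVP in the gas phase. Outside that comparison, ωB97M-V/def2-TZVP gives this step a reaction energy of +0.1 kcal/mol on the same geometries. ωB97M-V/def2-TZVP also gives this step a barrier of 23.8 kcal/mol. In solution an allylic sulfoxide is as a rule more stable than its sulfenate, so that rearrangement usually runs slightly uphill.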